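Exam question: follow the step drawn here from its reactant end to its product end, and state where its transition state lies and how high it stands.

The reaction as drawn is `C[C:2]#[N+:7][N-:4][C:8](C1OCCO1)=[CH2:5]>>C[C:2]1=[N:7][N:4]=[C:8](C2OCCO2)[CH2:5]1`. C2 carries a methyl group and is triply bonded to N7, the atom with the positive formal charge. N4 holds the negative formal charge and sits between N7 and C8. C8 carries a ring substituent and is double-bonded to C5, a methylene carbon. That ring substituent has five ring atoms, two of them oxygen. The methyl group stays on C2 and the ring substituent stays on C8 on both sides of the arrow.

The step drawn here, read from left to right, is a 1,5-electrocyclisation of an N-vinyl nitrile imine.

C2 has no bond to C5 on the left. The right side shows C2-C5 as a new bond between the two ends of the chain, so a ring closes. The ring formed in the product has five members, and the formal charges are gone. C8-C5 drops to a single bond and N4-C8 rises to a double bond. C2-N7 is drawn triple on the left and double on the right, while N4-N7 is drawn single on both sides.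

Throughout, by bond order is meant the Wiberg bond order in the IAO basis, by charge the IAO charge. Further, energies are given in electronic energy at B3LYP-D3(BJ)/def2-SVP in the gas phase, unless something else is named, and a barrier is counted from the minimum at the reactant end of the path. Along the path the bonds change in one stage.

Where does the transition state lie? The transition state comes at 29% of the stretch of the path in which the bonds change. The atoms to read there are C2 and C5: at 29% of the stretch of the path in which the bonds change the electronic energy at B3LYP-D3(BJ)/def2-SVP in the gas phase is 18.4 kcal/mol above the minimum at the reactant end of the path, with C2-C5 at 2.39 Å (bond order 0.33). How far has the bond change come at the transition state? Judged by how far the bond change has come at the transition state, 27% (under 40% early, over 60% late), the transition state is early; the per cent of the stretch says where it lies on the way, which is another measure. How high is the barrier? The calculation gives a barrier in electronic energy above the minimum at the reactant end of the path at B3LYP-D3(BJ)/def2-SVP in the gas phase that comes to 18.4 kcal/mol. Beside it stands a barrier in electronic energy above the minimum at the reactant end of the path at ωB97M-V/def2-TZVP//B3LYP-D3(BJ)/def2-SVP in the gas phase that comes to 15.3 kcal/mol.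

At what point of the stretch does C2-C5 reach the midpoint of its change? C2-C5 reaches half of its change at 47% of the stretch of the path in which the bonds change. The atoms to read next are C2 and C5: at 100% of the stretch of the path in which the bonds change the electronic energy at B3LYP-D3(BJ)/def2-SVP in the gas phase is 24.9 kcal/mol below the minimum at the reactant end of the path, with C2-C5 at 1.65 Å (bond order 0.96). At 100% of that stretch the path is not yet at its end: the energy there lies 13.1 kcal/mol above the minimum at the product end of the path. The step has a reaction energy of -38.0 kcal/mol in electronic energy between the minima at the two ends of the path at B3LYP-D3(BJ)/def2-SVP in the gas phase. On the same geometries the more reliable ωB97M-V/def2-TZVP gives this step a reaction energy of -49.0 kcal/mol.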